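In the reaction `c1cncc([C:3]#[CH:6])c1.C[S:9][OH:2]>>C[S@:9]([C:3](c1cccnc1)=[CH2:6])=[O:2]`, the alkyne carbon C3 carries a pyridine ring, attached at a ring carbon that is separated from the ring nitrogen by one further ring carbon. Its partner C6 carries a single hydrogen. In the other molecule, S9 bears a methyl group and O2, and O2 bears H2, the hydrogen that is to move. All three species are drawn neutral.

As drawn, from left to right, this step is a syn addition of a sulfenic acid to an alkyne over five centres, giving the vinyl sulfoxide.

Two bonds form, C6-H2 and C3-S9, and O2-H2 breaks. C6-C3 is drawn as a triple bond on the left and as a double bond on the right, and S9-O2 goes from a single to a double bond. In the product, S9 has the methyl group, O2 and C3 as its three neighbours. C3 is joined to S9, C6 and the pyridine ring, so the ring and the sulfur share one carbon. C6 is now a methylene end with two hydrogens, one of them the former H2. No bond of the pyridine ring changes as drawn, and the methyl group stays on S9.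

The saddle point of this step and the minima on both sides were optimised at B3LYP-D3(BJ)/def2-SVP, and each other level named here is a single point on those geometries. How high is the barrier to this saddle point, and how far does the number differ from one level to another? What energy separates the two sides of the reaction?

Unless something else is named, barriers are counted from the separated molecules and given in electronic energy, in the gas phase, at B3LYP-D3(BJ)/def2-SVP. For the step as drawn, the calculation gives a barrier of 6.2 kcal/mol at B3LYP-D3(BJ)/def2-SVP in the gas phase, in electronic energy, above the separated molecules. Of the two single points, one yields a barrier of 13.3 kcal/mol at B3LYP/def2-SVP//B3LYP-D3(BJ)/def2-SVP in the gas phase, in electronic energy, above the separated molecules. The other yields a barrier of 11.5 kcal/mol at ωB97X-D/def2-SVP//B3LYP-D3(BJ)/def2-SVP in the gas phase, in electronic energy, above the separated molecules.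

Now the other end of the step, the vinyl sulfoxide. The optimised structures yield a reaction energy of -26.6 kcal/mol at B3LYP-D3(BJ)/def2-SVP in the gas phase, in electronic energy, between the separate, relaxed molecules of the two sides. The single points, in the same order, bring a reaction energy of -18.7 kcal/mol at B3LYP/def2-SVP//B3LYP-D3(BJ)/def2-SVP in the gas phase, in electronic energy, between the separate, relaxed molecules of the two sides. Next comes a reaction energy of -25.6 kcal/mol at ωB97X-D/def2-SVP//B3LYP-D3(BJ)/def2-SVP in the gas phase, in electronic energy, between the separate, relaxed molecules of the two sides.

What separates the barrier at the level of the geometry from the barriers at the two single-point levels? At B3LYP-D3(BJ)/def2-SVP, in electronic energy, the D3(BJ) dispersion term lowers the barrier, counted from the separated molecules, by 7.1 kcal/mol. Going from B3LYP-D3(BJ)/def2-SVP to ωB97X-D/def2-SVP//B3LYP-D3(BJ)/def2-SVP, in electronic energy in the gas phase, raises the barrier, counted from the separated molecules, by 5.3 kcal/mol.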